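At the reactant end of the path two separate molecules lie side by side: `CC(=O)[N-:3][N+:7](C)=[CH2:5]` and `CO[C:4]#[C:6]C`. In the former, a formally negative nitrogen, N3, carries an acetyl group and is bonded to a formally positive nitrogen, N7, which bears a methyl group and a double bond to the methylene carbon C5. In the latter, the triple bond joins C4, which holds the methoxy group, to C6, which holds a methyl group. The product, `CO[C:4]1=[C:6](C)[CH2:5][N:7](C)[N:3]1C(C)=O`, is a five-membered ring.

Reading the two sides against each other identifies what has to happen. C5-C6 forms, and N3-C4 forms. C5-N7 drops to a single bond, and the triple bond of the alkyne ends as the double bond of the ring. N3 and N7 remain bonded throughout, so the three atoms N3, N7 and C5 supply one side of the ring and C4 and C6 the other.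

The drawn structures leave three matters open. Do the two new bonds change together or one after the other? Where on the path does the transition state lie? How high is the barrier?

Two conventions are needed to follow the path. For the bonds, by bond order is meant the Wiberg bond order in the IAO basis, by charge the IAO charge. For the energies, unless something else is named, an energy here is an electronic energy at B3LYP-D3(BJ)/def2-SVP in the gas phase, and a barrier is counted from the complex of the two partners.

The place to look on the climb is the pair of contacts between the ends of the two molecules, the carbon-carbon contact and the nitrogen-carbon contact. In the calculation, at 24% of the stretch of the path in which the bonds change the electronic energy at B3LYP-D3(BJ)/def2-SVP in the gas phase is 11.0 kcal/mol above the complex of the two partners, with C5-C6 at 2.23 Å (bond order 0.27), N3-C4 at 2.52 Å (0.15).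

As to the position of the saddle point, the transition state comes at 27% of the stretch of the path in which the bonds change. The computed profile has a barrier of 11.1 kcal/mol in electronic energy above the complex of the two partners at B3LYP-D3(BJ)/def2-SVP in the gas phase. A single-point treatment on the same geometries yields a barrier of 14.2 kcal/mol in electronic energy above the complex of the two partners at ωB97M-V/def2-TZVP//B3LYP-D3(BJ)/def2-SVP in the gas phase.

Beyond the saddle point the same two contacts remain the quantities to watch, now alongside the sign of the energy. Further on, at 51% of the stretch of the path in which the bonds change the electronic energy at B3LYP-D3(BJ)/def2-SVP in the gas phase is 1.7 kcal/mol below the complex of the two partners, with C5-C6 at 1.72 Å (bond order 0.78), N3-C4 at 2.26 Å (0.40).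

A separate way of locating each bond on the path is to ask where its own change reaches its midpoint. For the carbon-carbon bond, C5-C6 is half changed at 37% of the stretch of the path in which the bonds change. For the nitrogen-carbon bond, N3-C4 is half changed at 61% of that stretch.

Whether any intermediate interrupts this course is a distinct question, and on it the calculation is explicit: the path has a single stage.

What remains is the question of sequence, which is settled only for the path as a whole; on that basis, along the path N3-C4 lags behind C5-C6.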